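Which bonds have to be made and broken between the labelled atoms of `C1CC1[N+:7](=[CH2:8])[O-:6].CC(=O)[C:3]#[CH:5]>>CC(=O)[C:3]1=[CH:5][CH2:8][N:7](C2CC2)[O:6]1`, and what barrier does this step carry?

As drawn, from left to right, this step is a 1,3-dipolar cycloaddition of a nitrone to an alkyne.

Two bonds have to be made, C8-C5 and O6-C3, and no bond breaks outright. One partner, `[CH2:8]=[N+:7]([O-:6])C1CC1`, is the nitrone: N7 carries the formal positive charge, a double bond to the methylene carbon C8, a single bond to O6 and a cyclopropyl group, while O6 carries the formal negative charge. The other partner, `[CH:5]#[C:3]C(C)=O`, is an alkyne with two different ends: C5 bears a hydrogen, and C3 bears an acetyl group, whose carbonyl carbon stands directly on C3. Each end of the carbon-nitrogen-oxygen chain of the nitrone meets one end of the triple bond: the methylene carbon C8 bonds to C5, the end with the hydrogen, and O6 bonds to C3, the end with the acetyl group. The acetyl group and the cyclopropyl group stay on their atoms. C8-N7 drops to a single bond, and C5-C3 drops to a double bond, while N7-O6 is drawn as a single bond on both sides of the arrow. At the saddle point the reacting atoms O6, N7, C8, C5 and C3 form a ring of five atoms. The product, `CC(=O)[C:3]1=[CH:5][CH2:8][N:7](C2CC2)[O:6]1`, holds a new five-membered ring, closed by C8-C5 and O6-C3; C3 now bears O6 and the acetyl group, C8 is a methylene carbon bonded to C5, and N7 is drawn with no formal charge.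

Both barriers are electronic energies in the gas phase, counted from the complex of the two partners, on geometries from B3LYP-D3(BJ)/def2-SVP. From the separated molecules this step's barrier at B3LYP-D3(BJ)/def2-SVP reads 0.0 kcal/mol; they first bind to a complex 9.9 kcal/mol below them, and from that complex the barriers here are counted. The depth of the complex is no sharp number here: in a double-zeta basis close partners borrow each other's basis functions, and that lowers both the complex and the transition state by a few kcal/mol against the separated molecules. The barrier of this step: 9.9 kcal/mol at B3LYP-D3(BJ)/def2-SVP; 11.8 kcal/mol at B3LYP-D3(BJ)/def2-TZVP; the move, +1.9 kcal/mol. The 230 steps of its class computed alike show +2.1 kcal/mol in the median for that change, eight of ten between +1.3 kcal/mol and +2.6 kcal/mol: this step lies inside that span. The barrier at B3LYP-D3(BJ)/def2-SVP with the class's median added came within 0.8 kcal/mol of the barrier at B3LYP-D3(BJ)/def2-TZVP in eight of ten or more of these steps: allow for as much on a next step of the class. For this step too the sum came within the allowance: 12.0 kcal/mol, 0.2 kcal/mol from its barrier at B3LYP-D3(BJ)/def2-TZVP; taken as it is, the barrier at B3LYP-D3(BJ)/def2-SVP misses that at B3LYP-D3(BJ)/def2-TZVP by 1.9 kcal/mol; this step is itself among the 230 steps counted.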